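What sits on the reacting atoms, and what can be trusted from the drawing alone? The step as drawn is `C1(=N[C@@H](C(=O)O)CS1)c1ccc([c:9]c1OC[CH:8]=[CH2:4])C(=O)O>>C1(c2c3OC[CH:8][CH2:4][c:9]3c(cc2)C(O)=O)=N[C@@H](C(O)=O)CS1`. C9 is the radical carbon of the benzene ring. One neighbour of C9 carries the carboxylic acid group, and the other carries the allyl ether oxygen. That oxygen is tied through a methylene group to C8, and C4 is the terminal methylene carbon of the alkene. C4-C9 forms, and C4-C8 becomes a single bond. In the product, C8 carries the radical. The drawing shows a six-membered ring closure by an aryl radical onto an allyl group.

What could one expect before any calculation? The forecaster reasoned that an aryl radical would be very reactive and that the transition state should be early, with a long forming bond. Addition to a terminal alkene carbon should have a small intrinsic barrier. The forecaster thought that the short tether through the ether oxygen would add a cost. It reasoned that freezing the rotors of the allyl chain would add to the free energy as well.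

How far apart do C4 and C9 stand at the saddle point? The optimised structure shows a C4-C9 separation of 2.37 Å at the saddle point. The guess of 2.30 Å for C4-C9 turned out 0.07 Å too short. What about the alkene bond? The calculation compares a C4-C8 distance of 1.32 Å at the start of the path with a C4-C8 separation of 1.34 Å in the transition state.

Only a calculation can supply the height. For the energies, the zero is the minimum on the reactant side, in gas-phase free energy (298 K and 1 atm, low modes after Grimme). The energies and structures were taken from a neural network potential, OrbMol v2. The computation yields a 5.7 kcal/mol barrier. The blind forecast of 9.5 kcal/mol for the barrier proved 3.8 kcal/mol too high. The path was traced from one starting conformer.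

And the two bonds in the new ring? The ring carries a C4-C9 separation of 1.51 Å at the product end beside C4-C8 of length 1.49 Å at the path's product end. One question remains: where does the step stand in energy? Closing the ring comes with a reaction energy of -36.5 kcal/mol, from one end of the path to the other. The potential imitates ωB97M-V with def2-TZVPD.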